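Start with what hangs on the ring in this reaction: `COC(OC)c1ccc(-[c:7]2[n:1][n:6][n:9](C)[n:4]2)o1>>COC(OC)c1ccc([C:7]#[N+:4][N-:9]C)o1.[N:1]#[N:6]`. C7 bears a furan ring, and that furan carries an acetal carbon with two methoxy groups. N9 bears a methyl group. N1, N4 and N6 bear no group at all. The ring itself has five members, four nitrogens and one carbon.

As drawn, from left to right, this step is a loss of dinitrogen from a 2,5-disubstituted tetrazole to a nitrile imine.

Which bonds have to go? C7-N1 breaks, and N9-N6 breaks. N1-N6 rises to a triple bond and leaves as dinitrogen. C7-N4 rises to a triple bond in the nitrile imine.

What would you expect from these structures alone? The forecaster reasoned that the aromatic ring would be costly to give up. It also reasoned that two bonds must rupture in one concerted motion. For the end of the step, the forecaster argued that the triple bonds of dinitrogen and the nitrile imine would offset the broken ring bonds. It judged that the conjugating furan ring should soften a fragmentation that would stay uphill.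

Now you need a convention for the numbers. Barriers are counted from the reactant at its lowest located minimum; unless something else is named they are given in electronic energy, in the gas phase, at ωB97M-V/def2-TZVP//B3LYP-D3(BJ)/def2-SVP.

How high is the saddle point? The calculation gives a barrier in electronic energy above the reactant at its lowest located minimum at ωB97M-V/def2-TZVP//B3LYP-D3(BJ)/def2-SVP in the gas phase that comes to 51.1 kcal/mol. The blind forecast of 42.0 kcal/mol for the barrier in electronic energy above the reactant at its lowest located minimum at ωB97M-V/def2-TZVP//B3LYP-D3(BJ)/def2-SVP in the gas phase lies 9.1 kcal/mol under the calculated value.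

That is one barrier, and you can quote it in several kinds of energy. Next comes a barrier in electronic energy with zero-point energy above the reactant at its lowest located minimum at ωB97M-V/def2-TZVP//B3LYP-D3(BJ)/def2-SVP in the gas phase that comes to 47.4 kcal/mol. Then you meet a barrier in enthalpy above the reactant at its lowest located minimum at ωB97M-V/def2-TZVP//B3LYP-D3(BJ)/def2-SVP in the gas phase that comes to 48.1 kcal/mol.

What is the free energy of activation? It is the quantity that enters the rate of a step: the cost of reaching the saddle point at a given temperature, with heat and entropy both counted.

For this step you find a barrier in free energy (harmonic, 1 atm) above the reactant at its lowest located minimum at ωB97M-V/def2-TZVP//B3LYP-D3(BJ)/def2-SVP in the gas phase that comes to 46.3 kcal/mol. The treatment of the low modes gives a barrier in free energy (low modes after Grimme, 1 atm) above the reactant at its lowest located minimum at ωB97M-V/def2-TZVP//B3LYP-D3(BJ)/def2-SVP in the gas phase that comes to 46.6 kcal/mol. And the standard state? Here you read a barrier in free energy (harmonic, 1 M) above the reactant at its lowest located minimum at ωB97M-V/def2-TZVP//B3LYP-D3(BJ)/def2-SVP in the gas phase that comes to 46.3 kcal/mol, and beside it a barrier in free energy (low modes after Grimme, 1 M) above the reactant at its lowest located minimum at ωB97M-V/def2-TZVP//B3LYP-D3(BJ)/def2-SVP in the gas phase that comes to 46.6 kcal/mol.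

From where is the climb counted? The minimum at the reactant end of the path is a starting point of its own, and from it you get a barrier in electronic energy above the minimum at the reactant end of the path at ωB97M-V/def2-TZVP//B3LYP-D3(BJ)/def2-SVP in the gas phase that comes to 51.1 kcal/mol.

Where does the step lead?

The path ends with a reaction energy of 23.4 kcal/mol in electronic energy between the minima at the two ends of the path at ωB97M-V/def2-TZVP//B3LYP-D3(BJ)/def2-SVP in the gas phase. The path also shows a reaction energy of 21.4 kcal/mol in electronic energy between the minima at the two ends of the path at B3LYP-D3(BJ)/def2-SVP in the gas phase. The two sides show a reaction energy of 24.9 kcal/mol in electronic energy between the separate, relaxed molecules of the two sides at ωB97M-V/def2-TZVP//B3LYP-D3(BJ)/def2-SVP in the gas phase. The blind forecast of 18.0 kcal/mol for the reaction energy in electronic energy between the separate, relaxed molecules of the two sides at ωB97M-V/def2-TZVP//B3LYP-D3(BJ)/def2-SVP in the gas phase lies 6.9 kcal/mol under the calculated value.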